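`FC(F)(F)[C:8]1=[C:9](c2ccccc2Cl)[CH2:5][N:7]=[N:6][CH2:3]1`

A: The trifluoromethyl group sits on C8 and the chlorophenyl ring on C9, the two alkene carbons of the six-membered ring. The methylene carbons C3 and C5 are bonded to the ring nitrogens N6 and N7. The step as drawn is `FC(F)(F)[C:8]1=[C:9](c2ccccc2Cl)[CH2:5][N:7]=[N:6][CH2:3]1>>FC(F)(F)[C:8]([C:9](c1ccccc1Cl)=[CH2:5])=[CH2:3].[N:7]#[N:6]`.

B: Which bonds change?

A: C3-N6 and C5-N7 break. C5-C9 and C8-C3 rise to double bonds, C9-C8 drops to a single bond, and N6-N7 rises to a triple bond.

As drawn, from left to right, this step is a retro-Diels-Alder loss of dinitrogen from a 3,6-dihydropyridazine to a diene.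

B: What would one expect from the structures alone?

A: The forecaster reasoned that the substituents would act at one remove from the breaking bonds. It expected them to stabilise the developing diene and ease the transition state. The forecaster judged that the breaking bonds would be well aligned with the ring pi system. The forecaster also reasoned that the step would be exothermic because two carbon-nitrogen single bonds would be traded for the nitrogen triple bond and two conjugated carbon-carbon pi bonds.

B: How high is the saddle point?

A: Energies are given in electronic energy at ωB97M-V/def2-TZVP//B3LYP-D3(BJ)/def2-SVP in the gas phase, unless something else is named, and a barrier is counted from the reactant at its lowest located minimum. The calculation finds a barrier of 13.3 kcal/mol in electronic energy above the reactant at its lowest located minimum at ωB97M-V/def2-TZVP//B3LYP-D3(BJ)/def2-SVP in the gas phase.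

The blind forecast of 32.0 kcal/mol for the barrier in electronic energy above the reactant at its lowest located minimum at ωB97M-V/def2-TZVP//B3LYP-D3(BJ)/def2-SVP in the gas phase was 18.7 kcal/mol too high.

B: Now go through the kinds of energy.

A: The first stop is a barrier of 11.4 kcal/mol in electronic energy with zero-point energy above the reactant at its lowest located minimum at ωB97M-V/def2-TZVP//B3LYP-D3(BJ)/def2-SVP in the gas phase.

B: And the enthalpy?

A: The enthalpy of activation is the enthalpy difference between the saddle point and the reactant, with zero-point and thermal energy included. Here the step has a barrier of 11.5 kcal/mol in enthalpy above the reactant at its lowest located minimum at ωB97M-V/def2-TZVP//B3LYP-D3(BJ)/def2-SVP in the gas phase.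

B: Free energy?

A: The harmonic treatment gives a barrier of 11.3 kcal/mol in free energy (harmonic, 1 atm) above the reactant at its lowest located minimum at ωB97M-V/def2-TZVP//B3LYP-D3(BJ)/def2-SVP in the gas phase. The treatment of low modes brings a barrier of 11.4 kcal/mol in free energy (low modes after Grimme, 1 atm) above the reactant at its lowest located minimum at ωB97M-V/def2-TZVP//B3LYP-D3(BJ)/def2-SVP in the gas phase.

B: And the other standard state?

A: There the harmonic treatment gives a barrier of 11.3 kcal/mol in free energy (harmonic, 1 M) above the reactant at its lowest located minimum at ωB97M-V/def2-TZVP//B3LYP-D3(BJ)/def2-SVP in the gas phase. The Grimme treatment brings a barrier of 11.4 kcal/mol in free energy (low modes after Grimme, 1 M) above the reactant at its lowest located minimum at ωB97M-V/def2-TZVP//B3LYP-D3(BJ)/def2-SVP in the gas phase.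

B: Same geometries, other levels?

A: The barrier in electronic energy above the reactant at its lowest located minimum in the gas phase, always with the saddle point and the minima on both sides as optimised at B3LYP-D3(BJ)/def2-SVP, comes to 10.8 kcal/mol at B3LYP-D3(BJ)/def2-SVP, 13.0 kcal/mol at M06-2X/6-31G(d), 13.6 kcal/mol at PBE0-D3(BJ)/def2-TZVP and 13.3 kcal/mol at ωB97M-V/def2-TZVP.

B: And each shift against the level of the geometries?

A: Going from B3LYP-D3(BJ)/def2-SVP to M06-2X/6-31G(d)//B3LYP-D3(BJ)/def2-SVP, in electronic energy in the gas phase, raises the barrier, counted from the reactant at its lowest located minimum, by 2.2 kcal/mol. Next, going from B3LYP-D3(BJ)/def2-SVP to PBE0-D3(BJ)/def2-TZVP//B3LYP-D3(BJ)/def2-SVP, in electronic energy in the gas phase, raises the barrier, counted from the reactant at its lowest located minimum, by 2.8 kcal/mol.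

B: Solvent comes last.

A: There are four shifts. Going from the gas phase to a conductor-like polarizable continuum model of acetonitrile at B3LYP-D3(BJ)/def2-SVP, in electronic energy, raises the barrier, counted from the reactant at its lowest located minimum, by 1.2 kcal/mol. Then, going from the gas phase to the SMD (solvation model based on density) continuum model of acetonitrile at B3LYP-D3(BJ)/def2-SVP, in electronic energy, raises the barrier, counted from the reactant at its lowest located minimum, by 2.0 kcal/mol. Next, going from the gas phase to a conductor-like polarizable continuum model of toluene at B3LYP-D3(BJ)/def2-SVP, in electronic energy, moves the barrier, counted from the reactant at its lowest located minimum, by 0.8 kcal/mol, which counts as about the same. Finally, going from the gas phase to the SMD (solvation model based on density) continuum model of toluene at B3LYP-D3(BJ)/def2-SVP, in electronic energy, raises the barrier, counted from the reactant at its lowest located minimum, by 1.3 kcal/mol.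

B: Where does the step lead?

A: The step ends with a -36.3 kcal/mol reaction energy in electronic energy between the minima at the two ends of the path at ωB97M-V/def2-TZVP//B3LYP-D3(BJ)/def2-SVP in the gas phase. The step also shows a -30.9 kcal/mol reaction energy in electronic energy between the minima at the two ends of the path at B3LYP-D3(BJ)/def2-SVP in the gas phase. It further shows a -35.2 kcal/mol reaction energy in electronic energy between the separate, relaxed molecules of the two sides at ωB97M-V/def2-TZVP//B3LYP-D3(BJ)/def2-SVP in the gas phase.

The blind forecast of -42.0 kcal/mol for the reaction energy in electronic energy between the separate, relaxed molecules of the two sides at ωB97M-V/def2-TZVP//B3LYP-D3(BJ)/def2-SVP in the gas phase was 6.8 kcal/mol too low.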